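`C1N[C@H]1[C@H:5]1C[NH:9]1`

Two bonds define this step: C5-H5 breaks and N9-H5 forms. In the reactant `C1N[C@H]1[C@H:5]1C[NH:9]1` two three-membered rings, each holding one nitrogen, are joined through a carbon-carbon bond. C5 is a ring carbon that carries H5, and N9 is its direct neighbour in the same ring. The hydrogen therefore passes between two adjacent ring atoms. In the product `C1N[C@H]1[C-:5]1C[NH2+:9]1` the drawn structure places a formal negative charge on C5 and a formal positive charge on N9, which now bears two hydrogens; the second ring is drawn unchanged.

The saddle point and the minima on both sides of it were optimised at B3LYP-D3(BJ)/def2-SVP in the gas phase, and the two other levels considered are single points on those structures. What is open is then a matter of numbers. How high is the barrier for moving H5 from carbon to nitrogen? By how much does that number differ when the energies of the same structures are evaluated at another level? What separates the two minima in energy?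

A convention comes before any value: energies are given in electronic energy at B3LYP-D3(BJ)/def2-SVP in the gas phase, unless something else is named, and a barrier is counted from the minimum at the reactant end of the path.

The shifts are taken up ahead of the barriers. Leaving out the dispersion correction while keeping the basis set gives the following: set against B3LYP-D3(BJ)/def2-SVP, B3LYP/def2-SVP//B3LYP-D3(BJ)/def2-SVP moves the barrier, counted from the minimum at the reactant end of the path, by 0.3 kcal/mol, which counts as about the same, both in electronic energy in the gas phase. For the remaining level, set against B3LYP-D3(BJ)/def2-SVP, ωB97M-V/def2-TZVP//B3LYP-D3(BJ)/def2-SVP moves the barrier, counted from the minimum at the reactant end of the path, by 0.2 kcal/mol, which counts as about the same, both in electronic energy in the gas phase.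

As for the barriers themselves, with the saddle point and the minima on both sides kept as optimised at B3LYP-D3(BJ)/def2-SVP, the barrier in electronic energy above the minimum at the reactant end of the path in the gas phase comes to 65.1 kcal/mol at B3LYP-D3(BJ)/def2-SVP, 65.5 kcal/mol at B3LYP/def2-SVP and 64.9 kcal/mol at ωB97M-V/def2-TZVP.

The reaction energies are treated in the same order of levels. At the geometry's own level the calculation finds a reaction energy of 48.0 kcal/mol in electronic energy between the minima at the two ends of the path at B3LYP-D3(BJ)/def2-SVP in the gas phase. The first single-point treatment yields a reaction energy of 48.5 kcal/mol in electronic energy between the minima at the two ends of the path at B3LYP/def2-SVP//B3LYP-D3(BJ)/def2-SVP in the gas phase. The last of the three levels returns a reaction energy of 46.9 kcal/mol in electronic energy between the minima at the two ends of the path at ωB97M-V/def2-TZVP//B3LYP-D3(BJ)/def2-SVP in the gas phase.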